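Two bonds have to be made and two broken in the labelled reaction `CC(=O)[c:6]1nc[cH:7][n:8][n:3]1.c1ccc(C[C:4]#[CH:9])nc1>>CC(=O)[c:6]1nc[cH:7][c:4](Cc2ccccn2)[cH:9]1.[N:8]#[N:3]`: C6-C9 and C7-C4 form, C6-N3 and N8-C7 break. The molecule on the left is a six-membered ring with three nitrogen atoms. One of its carbons, C6, carries the acetyl group. N3 and N8 are bonded to each other in that ring and leave it as dinitrogen. The partner is a terminal alkyne: C9 bears hydrogen, and C4 bears the methylene group that links it to a pyridine ring. C6, C7, C4 and C9 all stand in the new pyridine ring of the product, which keeps the acetyl group on C6. Do these changes pass through one saddle point or through several? How high does the saddle point stand above the two starting molecules? And what happens to that height when the kind of energy changes?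

As drawn, from left to right, this step is a Diels-Alder reaction of a triazine or pyridazine with an alkyne in which dinitrogen leaves in the same kinetic step. From the saddle point the path followed at this level leads down to the aromatic ring and dinitrogen and passes the bicyclic adduct's geometry without stopping at a minimum.

This discussion concerns one saddle point and the numbers that can be attached to it, each correct for its own definition. A convention has to come before any of them. Unless the sentence names something else, read every energy as electronic energy at ωB97M-V/def2-TZVP on geometries from B3LYP-D3(BJ)/def2-SVP in the gas phase and every barrier as measured from the separated molecules. Bare electronic energy is the starting point, and there the saddle point stands at a barrier of 19.8 kcal/mol in electronic energy above the separated molecules at ωB97M-V/def2-TZVP//B3LYP-D3(BJ)/def2-SVP in the gas phase.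

The zero-point term comes next, and with it the calculation arrives at a barrier of 20.7 kcal/mol in electronic energy with zero-point energy above the separated molecules at ωB97M-V/def2-TZVP//B3LYP-D3(BJ)/def2-SVP in the gas phase. At B3LYP-D3(BJ)/def2-SVP in the gas phase, electronic energy with zero-point energy in place of electronic energy moves the barrier, counted from the separated molecules, by 0.9 kcal/mol: the two values count as about the same. The step then has a barrier of 20.1 kcal/mol in enthalpy above the separated molecules at ωB97M-V/def2-TZVP//B3LYP-D3(BJ)/def2-SVP in the gas phase. At B3LYP-D3(BJ)/def2-SVP in the gas phase, enthalpy in place of electronic energy moves the barrier, counted from the separated molecules, by 0.3 kcal/mol: the two values count as about the same.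

The free energy of activation is the difference in free energy between the saddle point and the starting molecules, each taken in a stated standard state. Its harmonic form yields a barrier of 33.6 kcal/mol in free energy (harmonic, 1 atm) above the separated molecules at ωB97M-V/def2-TZVP//B3LYP-D3(BJ)/def2-SVP in the gas phase. At B3LYP-D3(BJ)/def2-SVP in the gas phase, free energy (harmonic, 1 atm) in place of electronic energy raises the barrier, counted from the separated molecules, by 13.8 kcal/mol. The treatment of the low modes is the next choice, and it gives a barrier of 34.9 kcal/mol in free energy (low modes after Grimme, 1 atm) above the separated molecules at ωB97M-V/def2-TZVP//B3LYP-D3(BJ)/def2-SVP in the gas phase. At B3LYP-D3(BJ)/def2-SVP in the gas phase, free energy (low modes after Grimme, 1 atm) in place of electronic energy raises the barrier, counted from the separated molecules, by 15.1 kcal/mol.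

The standard state is the final choice. For the harmonic treatment, the calculation reports a barrier of 31.7 kcal/mol in free energy (harmonic, 1 M) above the separated molecules at ωB97M-V/def2-TZVP//B3LYP-D3(BJ)/def2-SVP in the gas phase. With the low modes treated as before, the same saddle point has a barrier of 33.0 kcal/mol in free energy (low modes after Grimme, 1 M) above the separated molecules at ωB97M-V/def2-TZVP//B3LYP-D3(BJ)/def2-SVP in the gas phase. At B3LYP-D3(BJ)/def2-SVP in the gas phase, free energy (low modes after Grimme, 1 M) in place of electronic energy raises the barrier, counted from the separated molecules, by 13.2 kcal/mol.

There remains the place where the step leads, the substituted pyridine and dinitrogen. The step has a reaction energy that comes to -100.3 kcal/mol in electronic energy between the minima at the two ends of the path at B3LYP-D3(BJ)/def2-SVP in the gas phase. The path shows a reaction energy that comes to -102.4 kcal/mol in electronic energy between the minima at the two ends of the path at ωB97M-V/def2-TZVP//B3LYP-D3(BJ)/def2-SVP in the gas phase.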